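I start at the reactant end of the path, with the drawing alone. The reaction as drawn is `C/[C:6]([CH3:9])=[C:3](\C)[N-:5][N+:7]#[C:1]c1cccc([N+](=O)[O-])c1>>C[C:6](=[CH2:9])/[C:3](C)=[N:5]\[N:7]=[CH:1]\c1cccc([N+](=O)[O-])c1`. I read the left side atom by atom. C1 carries the nitrophenyl ring and is triple-bonded to N7, which bears the formal plus charge. N7 is joined to N5, which bears the formal minus charge. N5 is joined to C3. C3 carries a methyl group and is double-bonded to C6. C6 carries two methyl groups. One of them is C9, with H9 among its hydrogens.

Now the right side. The former H9 sits on C1. C1 is double-bonded to N7. N5 is double-bonded to C3. C3 is singly bonded to C6, and C6 is double-bonded to C9, now a methylene end. The ring and its nitro group stay as drawn. N5 and N7 carry no formal charge here.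

As drawn, from left to right, this step is a [1,6] shift of hydrogen from a methyl group, cis to the dipole on the far carbon of the vinyl group, to the nitrile carbon of an N-vinyl nitrile imine, giving an azine. This shift is one of two rival steps of this nitrile imine, and this calculation does not show it to beat the other, ring closure to a 4H-pyrazole.

So the drawing gives me a list of bonds, and I commit to it. H9-C9 breaks. H9-C1 forms. C9-C6 rises to a double bond. C3-N5 rises to a double bond. C6-C3 drops to a single bond. N7-C1 goes from triple to double.

The drawing stops there. Energies and bond orders come from the calculation. What follows is electronic energy at B3LYP-D3(BJ)/def2-SVP in the gas phase, with each barrier counted from the minimum at the reactant end of the path, wherever nothing else is named. Charges are IAO charges and bond orders are Wiberg bond orders in the IAO basis.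

I put my eye on H9 and its two partners, C9 and C1. In the calculation, once 2% of the stretch of the path in which the bonds change lies behind, the electronic energy at B3LYP-D3(BJ)/def2-SVP in the gas phase has come to 9.9 kcal/mol above the minimum at the reactant end of the path; H9-C1 measures 2.02 Å (bond order 0.05), H9-C9 measures 1.11 Å (0.90).

Where does the transition state lie? The transition state is reached at 50% of the stretch of the path in which the bonds change.

How high is it? The calculation gives a barrier that comes to 19.0 kcal/mol in electronic energy above the minimum at the reactant end of the path at B3LYP-D3(BJ)/def2-SVP in the gas phase. Beside it stands a barrier that comes to 20.3 kcal/mol in electronic energy above the minimum at the reactant end of the path at ωB97M-V/def2-TZVP//B3LYP-D3(BJ)/def2-SVP in the gas phase.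

Is this transition state early, central or late? At the transition state the two forming and breaking bonds stand, on average, at 44% of their change in bond order; under 40% counts as early and over 60% as late, so it is central; the per cent of the stretch measures something else, the place on the way. Along the path the bonds change in one stage.

I go on along the path, to H9, C1 and C9 once more. What do H9-C1 and H9-C9 look like with the saddle point behind me? Once 95% of the stretch of the path in which the bonds change lies behind, the electronic energy at B3LYP-D3(BJ)/def2-SVP in the gas phase has come to 2.1 kcal/mol above the minimum at the reactant end of the path; H9-C1 measures 1.10 Å (bond order 0.87), H9-C9 measures 1.98 Å (0.04).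

From the point at 95% of that stretch the energy has 27.9 kcal/mol yet to fall to the minimum at the product end of the path. Over the whole step I have a reaction energy that comes to -25.8 kcal/mol in electronic energy between the minima at the two ends of the path at B3LYP-D3(BJ)/def2-SVP in the gas phase. B3LYP-D3(BJ)/def2-SVP puts this step's reaction energy too high: on the same geometries ωB97M-V/def2-TZVP gives -33.4 kcal/mol.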